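A: Start with the drawn reactant, `[H]/N=[C:6](/[NH2:1])[CH:9](N)/[CH:5]=[CH:7]/C`. C9 carries an amino group and is joined on one side to the amidine carbon C6 and on the other to the alkene carbon C5. C6 bears two nitrogens: an imine nitrogen and the amino nitrogen N1, which holds H1. C7, the outer alkene carbon, carries a methyl group.

B: And the products?

A: They are `C[CH2:7]/[CH:5]=[CH:9]/N` and `N=[C:6]=[NH:1]`. Reading one side against the other, C7-H1 forms, N1-H1 breaks and C9-C6 breaks. C9-C5 rises to a double bond, C5-C7 drops to a single bond, and C6-N1 rises to a double bond.

B: Count the ring for me.

A: N1, C6, C9, C5, C7 and H1: six atoms, closed by the hydrogen on its way from nitrogen to carbon.

B: What would someone say who had only the drawings?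

A: The forecaster reasoned that all the changes run through this one cyclic array, so the path should have a single stage and no intermediate. It reasoned that the amino group on C9 could support positive charge across the three carbons if the hydrogen moved as a proton. It thought that the amidine nitrogens could spread negative charge over the departing fragment. From both ends the forecaster expected the N-H bond to give way before the carbon-carbon bond. The forecaster expected a central transition state. On the barrier the forecaster argued that trading a carbon-carbon bond and an N-H bond for a carbon-hydrogen bond and a pi bond should be costly, but that the substituents and the products would pull the cost down.

B: Then walk the path. Conventions before anything else.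

A: Two of them. For the energies, the level is B3LYP-D3(BJ)/def2-SVP in the gas phase and the energies are given in electronic energy, unless something else is named; a barrier is counted from the minimum at the reactant end of the path. For the bonds, by bond order is meant the Wiberg bond order in the IAO basis, by charge the IAO charge.

B: Take a point on the reactant side. Where do the hydrogen and the carbon-carbon bond stand there?

A: In the calculation, at 24% of the stretch of the path in which the bonds change the electronic energy at B3LYP-D3(BJ)/def2-SVP in the gas phase is 30.2 kcal/mol above the minimum at the reactant end of the path, with C7-H1 at 1.82 Å (bond order 0.07), N1-H1 at 1.01 Å (0.83), C9-C6 at 1.97 Å (0.66).

B: How high is the top of the climb?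

A: The calculation gives a 51.4 kcal/mol barrier in electronic energy above the minimum at the reactant end of the path at B3LYP-D3(BJ)/def2-SVP in the gas phase. On the same geometries it gives a 61.9 kcal/mol barrier in electronic energy above the minimum at the reactant end of the path at ωB97M-V/def2-TZVP//B3LYP-D3(BJ)/def2-SVP in the gas phase.

B: And against the estimate from the drawings?

A: On the height, the blind forecast of 33.0 kcal/mol for the barrier in electronic energy above the minimum at the reactant end of the path at B3LYP-D3(BJ)/def2-SVP in the gas phase came out 18.4 kcal/mol too low.

B: Where on the path does that top sit?

A: In the calculation the transition state lies at 51% of the stretch of the path in which the bonds change. On its position, the blind forecast that the transition state would be central holds: judged by how far the bond changes have come, the transition state is central.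

B: How do the two bonds to H1 stand there?

A: By the calculation, at the transition state, N1-H1 and C7-H1 are about equally far along.

B: Which of the breaking bonds goes ahead of the other?

A: In the calculation, N1-H1 is half changed at 51% of the stretch of the path in which the bonds change, and C9-C6 is half changed at 42% of that stretch. On the sequence, the blind forecast that N1-H1 would change before C9-C6 along the path has the numbers leaning against it: they put C9-C6 ahead, though not by enough on every measure for a firm call.

B: Any pause along the way, a second stage?

A: On the shape of the path, the forecast that the path would run in one stage holds: the path runs in one stage.

B: Finish at the product end. What is there to look at?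

A: The hydrogen now on C7 and the gap between C9 and C6: at 98% of the stretch of the path in which the bonds change the electronic energy at B3LYP-D3(BJ)/def2-SVP in the gas phase is 27.9 kcal/mol above the minimum at the reactant end of the path, with C7-H1 at 1.10 Å (bond order 0.87), N1-H1 at 1.86 Å (0.06), C9-C6 at 2.61 Å (0.04).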